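The reactant `O=[CH:4][NH:1]CCO` is a secondary formamide. The carbonyl carbon C4 carries the oxygen, the formyl hydrogen H4 and the nitrogen N1. N1 carries its own hydrogen H1 and a hydroxyethyl chain, none of whose bonds takes part in the reaction. The products are `[H][H]` and the isocyanate `O=C=NCCO`.

Which bonds must change? C4-H4 breaks and N1-H1 breaks. H1-H4 forms, and N1-C4 rises to a double bond. The reacting atoms N1, H1, H4 and C4 make up a ring of four atoms at the transition state.

What would one expect from the structures alone? The forecaster reasoned that two strong bonds to hydrogen are given up for one bond between the hydrogens and one further pi bond. It reasoned that the small ring and the opposite polarity preferences of the two hydrogens should make the climb very costly, though it was mistaken to count the latter as a cost, since opposite polarity helps two hydrogens to join. The forecaster pictured H4 as the hydridic partner that would leave its carbon and reach toward H1. It thought that the bond between the hydrogens would develop while H1 was still attached to nitrogen, and that the bond to nitrogen would give way only beyond the saddle. The forecaster inferred that such a path would run in two stages around one saddle. It expected the saddle to lie late, since it judged the product side to be the upper one.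

Two conventions are needed for following the path. On energies, unless something else is named, an energy here is an electronic energy at B3LYP-D3(BJ)/def2-SVP in the gas phase, and a barrier is counted from the minimum at the reactant end of the path. On bonding, by bond order is meant the Wiberg bond order in the IAO basis.

Where do the two hydrogens stand on the way up, and what do they still have of their old partners? In the calculation, at 23% of the stretch of the path in which the bonds change the electronic energy at B3LYP-D3(BJ)/def2-SVP in the gas phase is 69.4 kcal/mol above the minimum at the reactant end of the path, with H1-H4 at 1.23 Å (bond order 0.10), C4-H4 at 1.37 Å (0.66), N1-H1 at 1.20 Å (0.64).

How high is the top? The path passes over an 84.5 kcal/mol barrier in electronic energy above the minimum at the reactant end of the path at B3LYP-D3(BJ)/def2-SVP in the gas phase. A single-point energy on the same geometries gives an 86.0 kcal/mol barrier in electronic energy above the minimum at the reactant end of the path at ωB97M-V/def2-TZVP//B3LYP-D3(BJ)/def2-SVP in the gas phase. On the height, the blind forecast of 82.0 kcal/mol for the barrier in electronic energy above the minimum at the reactant end of the path at B3LYP-D3(BJ)/def2-SVP in the gas phase lies 2.5 kcal/mol under the calculated value.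

Where on the path does this top lie? The transition state lies at 43% of the stretch of the path in which the bonds change. The blind forecast that the transition state would be late does not hold: judged by how far the bond changes have come, the transition state is central.

The next thing to look at is the pair of hydrogens on the product side of the saddle, and what is left of their links to C4 and N1. There, at 73% of the stretch of the path in which the bonds change the electronic energy at B3LYP-D3(BJ)/def2-SVP in the gas phase is 68.0 kcal/mol above the minimum at the reactant end of the path, with H1-H4 at 0.79 Å (bond order 0.75), C4-H4 at 1.75 Å (0.09), N1-H1 at 1.71 Å (0.04).

Do the two old bonds go one by one? The computed bond orders show that along the path N1-H1 and C4-H4 change together.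

How does the new bond compare with the bond to nitrogen? The blind forecast that H1-H4 would change before N1-H1 along the path is one that the printed bond orders lean against: they put N1-H1 ahead, though not by enough on every measure for a firm call.

There remains the shape of the path as a whole: the forecast that the path would run in two stages does not hold: the path has a single stage.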